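The bonds to keep track of in `C[Si](C)(C)C/[CH:2]=[CH:1]/[CH2:9][Se@@:7](C)=[O:3]>>C[Si](C)(C)C[C@H:2]([O:3][Se:7]C)[CH:1]=[CH2:9]`: C2-O3 has to form and C9-Se7 has to break. As drawn, from left to right, this step is a [2,3]-sigmatropic rearrangement of an allylic sulfoxide or selenoxide (the Mislow-Evans type).

Reading the drawing, left side first. Selenium carries a methyl group, the oxygen O3 and the methylene carbon C9. C9 is joined to C1, and C1 is double-bonded to C2, which bears the trimethylsilylmethyl group. On the right, O3 is bonded to C2 and is still bonded to selenium, which now holds its methyl group and O3 alone. C1-C9 rises to a double bond, C2-C1 drops to a single bond, and Se7-O3 drops to a single bond. So the oxygen lands on C2, the allyl carbon at the opposite end from C9, and the product ends in a vinyl group. The stereocentre is at Se7 on the left and at C2 on the right.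

The saddle point and the minima on both sides were optimised at B3LYP-D3(BJ)/def2-SVP in gas phase, and at that saddle point the reacting atoms form a ring of five atoms. Every other level in these notes is a single point on those structures. What does the step cost at each level? What is the energy of the product end at each level? How large is each shift against the level the structures came from?

For the energies, unless something else is named, barriers are counted from the reactant at its lowest located minimum and given in electronic energy, in the gas phase, at B3LYP-D3(BJ)/def2-SVP. The reference number for this step is a 9.7 kcal/mol barrier at B3LYP-D3(BJ)/def2-SVP in the gas phase, in electronic energy, above the reactant at its lowest located minimum. With the basis set kept, the first single point comes to a 10.0 kcal/mol barrier at B3LYP/def2-SVP//B3LYP-D3(BJ)/def2-SVP in the gas phase, in electronic energy, above the reactant at its lowest located minimum. Swapping the basis set brings a 10.2 kcal/mol barrier at B3LYP-D3(BJ)/6-31G(d)//B3LYP-D3(BJ)/def2-SVP in the gas phase, in electronic energy, above the reactant at its lowest located minimum. A different functional on the original basis set gives a 16.1 kcal/mol barrier at ωB97X-D/def2-SVP//B3LYP-D3(BJ)/def2-SVP in the gas phase, in electronic energy, above the reactant at its lowest located minimum.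

Now the product end of the path, level by level. The reference here is a reaction energy of -13.1 kcal/mol at B3LYP-D3(BJ)/def2-SVP in the gas phase, in electronic energy, between the reactant and the product, each at its lowest located minimum. The single point with the basis set kept comes to a reaction energy of -15.2 kcal/mol at B3LYP/def2-SVP//B3LYP-D3(BJ)/def2-SVP in the gas phase, in electronic energy, between the reactant and the product, each at its lowest located minimum. The swapped basis set brings a reaction energy of -13.3 kcal/mol at B3LYP-D3(BJ)/6-31G(d)//B3LYP-D3(BJ)/def2-SVP in the gas phase, in electronic energy, between the reactant and the product, each at its lowest located minimum. The different functional ends the row with a reaction energy of -15.4 kcal/mol at ωB97X-D/def2-SVP//B3LYP-D3(BJ)/def2-SVP in the gas phase, in electronic energy, between the reactant and the product, each at its lowest located minimum.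

Last, the shifts in the barrier, in the same order. To start with the basis set kept: with B3LYP-D3(BJ)/def2-SVP as the reference, B3LYP/def2-SVP//B3LYP-D3(BJ)/def2-SVP moves the barrier, counted from the reactant at its lowest located minimum, by no more than 0.3 kcal/mol, in electronic energy in the gas phase: the two values count as about the same. Then the swapped basis set: with B3LYP-D3(BJ)/def2-SVP as the reference, B3LYP-D3(BJ)/6-31G(d)//B3LYP-D3(BJ)/def2-SVP moves the barrier, counted from the reactant at its lowest located minimum, by no more than 0.5 kcal/mol, in electronic energy in the gas phase: the two values count as about the same. And the different functional: with B3LYP-D3(BJ)/def2-SVP as the reference, ωB97X-D/def2-SVP//B3LYP-D3(BJ)/def2-SVP gives a barrier, counted from the reactant at its lowest located minimum, that is 6.4 kcal/mol higher, in electronic energy in the gas phase.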